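`[H]/N=C(\C)[NH:6][O:5][CH3:1]`

Which groups sit on the reacting atoms? The drawing holds three labelled atoms in one open chain, C1, O5 and N6: `[H]/N=C(\C)[NH:6][O:5][CH3:1]>>[H]/N=C(\C)[N@@H+:6]([O-:5])[CH3:1]`. A carbon-nitrogen bond forms and a carbon-oxygen bond breaks: this pattern the step shares with the other members of its class, steps that start from one molecule, all from two public data sets, all recomputed at one level. In the steps of one class the same bonds change and the same ones share an atom; the members have at most 10 non-hydrogen atoms.

What is the reactant? It is a single neutral molecule without a ring, `[H]/N=C(\C)[NH:6][O:5][CH3:1]`. C1 is a methyl carbon, and its one bond to a non-hydrogen atom runs to O5. O5 has two single bonds, one to C1 and one to N6, and it bears no formal charge. N6 bears one hydrogen and stands between O5 and an unlabelled carbon. That carbon carries a methyl group of its own and a double bond to a nitrogen with one hydrogen.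

Which bonds change? C1-O5 breaks and C1-N6 forms. The atom common to both is C1, bonded to O5 on one side of the arrow and to N6 on the other.

What is new in the product? The product is `[H]/N=C(\C)[N@H+:6]([CH3:1])[O-:5]`. N6 now bears four groups, C1, O5, the unlabelled carbon and its hydrogen, and carries a formal positive charge. O5 is bonded to N6 alone and carries a formal negative charge. The net charge of the molecule is zero.

The two barriers told here count from the minimum at the reactant end of the path; in this class one molecule passes through the saddle point; all at B3LYP-D3(BJ)/def2-SVP, geometries and harmonic frequencies too, as an ideal gas at 298.15 K and 1 atm. A free energy of activation holds more than the electronic barrier: the changes in zero-point energy and thermal enthalpy, and the entropy change times minus the temperature. For this step the calculation gives 77.2 kcal/mol in electronic energy and 75.2 kcal/mol in free energy: its correction is -2.0 kcal/mol. The class is counted over 111 steps: their median correction is -1.6 kcal/mol, and four in five of them fall between -2.4 kcal/mol and -0.5 kcal/mol; the step told here lies inside that range. To estimate a further step of this class, take 1.6 kcal/mol off its electronic barrier and expect to be within 1.1 kcal/mol, as for at least four in five counted steps. What the median correction gives here, 75.6 kcal/mol, misses the computed 75.2 kcal/mol by 0.4 kcal/mol: inside the margin.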